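On seeing `C[N@@H+:8](c1cccc(Cl)c1)[BH3-:7].O=[C:1]=[O:3]>>C[N:8](c1cccc(Cl)c1)[BH2:7].O=[CH:1][OH:3]`, the forecaster thought of a single cyclic passage of two hydrogens from one molecule to the other. As drawn, from left to right, this step is a transfer of two hydrogens from an amine borane to carbon dioxide. Partner A is `[BH3-:7][N@@H+:8](C)c1cccc(Cl)c1`, which bears B7, H8, H7 and N8, and partner B is `O=[C:1]=[O:3]`, which bears C1 and O3.

In partner A, N8 carries H8, a methyl group and a phenyl ring with a chlorine in the meta position, and it is bonded to B7, which carries H7 and two further hydrogens. In partner B, C1 stands between two oxygens, and O3 is the one that receives a hydrogen. As drawn, H7 leaves B7 for C1 and H8 leaves N8 for O3: two bonds form, two break, and B7 stays attached to N8 in one product, while C1 carries the former H7 and O3 carries the former H8 in the other.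

The forecaster reasoned that the hydride half, from B7 to C1, would be the difficult event. It reasoned that the proton half, from N8 to O3, would come behind the hydride. At the transition state the H8-N8 bond should therefore be only moderately stretched, and the new H8-O3 bond should still be long. The forecaster argued that a bimolecular transfer that separates charge in the absence of a solvent should pay for it in the barrier above the weak encounter complex. Overall, the transition state was expected to lie roughly midway between the two ends of the path.

The calculation starts at N8. The path opens with H8-N8 measuring 1.02 Å at the reactant end of the path, and the optimised saddle structure has H8-N8 measuring 1.24 Å at the transition state. The forecast of 1.20 Å for H8-N8 was 0.04 Å too short, which counts as a hit. At O3, the path closes with H8-O3 measuring 0.97 Å at the product end of the path, and the computed structure has H8-O3 measuring 1.24 Å at the transition state. The forecast of 1.35 Å for H8-O3 was 0.11 Å too long.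

H7 is the other hydrogen that moves. At boron the path opens with B7-H7 measuring 1.23 Å at the reactant end of the path, and the saddle structure shows B7-H7 measuring 1.53 Å at the transition state. At carbon the same structure has H7-C1 measuring 1.24 Å, and the path closes with H7-C1 measuring 1.12 Å at the product end of the path.

Bond orders come next. The charges are IAO charges and the bond orders are of Wiberg's kind, in the IAO basis, at B3LYP-D3(BJ)/def2-SVP. Around H8 the saddle structure carries an H8-N8 bond order of 0.46 at the transition state and an H8-O3 bond order of 0.41. Around H7 the values are a B7-H7 bond order of 0.33 and an H7-C1 bond order of 0.59. Between the heavy atoms the structure shows a C1-O3 bond order of 1.37 and a B7-N8 bond order of 0.94.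

In terms of progress, H8-N8 has covered 47% of the way to its product bond order, and H8-O3 has covered 48% of the way to its product bond order. At the transition state, H8-O3 and H8-N8 are about equally far along, and along the path H8-O3 and H8-N8 change together. For the second hydrogen, B7-H7 has covered 66% of the way to its product bond order at the transition state, and H7-C1 has covered 66% of the way to its product bond order. At the transition state, B7-H7 and H7-C1 are about equally far along. Across the two hydrogens, at the transition state, B7-H7 is further along than H8-N8, and H7-C1 is further along than H8-N8 at the transition state. Along the path the bonds change in one stage. On average the four forming and breaking bonds stand at 57% of their change in bond order at the transition state. As for the character of the transition state, the blind forecast that the transition state would be central holds: this is a central transition state.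

Among the frontier orbitals stand the HOMO of partner A at -7.1 eV at B3LYP-D3(BJ)/def2-SVP and the LUMO of partner B at 0.8 eV at B3LYP-D3(BJ)/def2-SVP. The opposite pairing involves the HOMO of partner B at -10.2 eV at B3LYP-D3(BJ)/def2-SVP and the LUMO of partner A at -1.1 eV at B3LYP-D3(BJ)/def2-SVP. The gap from the HOMO of partner A to the LUMO of partner B at B3LYP-D3(BJ)/def2-SVP, 7.9 eV, is smaller than the gap from the HOMO of partner B to the LUMO of partner A at B3LYP-D3(BJ)/def2-SVP, 9.1 eV.

The energetic account needs a convention. Energies are given in electronic energy with zero-point energy at ωB97M-V/def2-TZVP//B3LYP-D3(BJ)/def2-SVP in the gas phase and a barrier is counted from the complex of the two partners, unless something else is named. Reshaping each partner has a price: the electronic distortion energy of partner A at B3LYP-D3(BJ)/def2-SVP in the gas phase, 44.1 kcal/mol, is larger than that of partner B, 40.6 kcal/mol. Opposite that price stands an electronic interaction energy of -69.5 kcal/mol between the two distorted partners at the transition state at B3LYP-D3(BJ)/def2-SVP in the gas phase. The balance of the whole step comes to a 3.3 kcal/mol reaction energy between the minima at the two ends of the path, in electronic energy with zero-point energy at ωB97M-V/def2-TZVP//B3LYP-D3(BJ)/def2-SVP in the gas phase. One figure for the climb is a barrier that comes to 15.3 kcal/mol above the separated molecules, in electronic energy at B3LYP-D3(BJ)/def2-SVP in the gas phase. The figure under the convention above is a barrier that comes to 26.3 kcal/mol above the complex of the two partners, in electronic energy with zero-point energy at ωB97M-V/def2-TZVP//B3LYP-D3(BJ)/def2-SVP in the gas phase. The blind forecast of 28.0 kcal/mol for the barrier in electronic energy with zero-point energy above the complex of the two partners at ωB97M-V/def2-TZVP//B3LYP-D3(BJ)/def2-SVP in the gas phase was 1.7 kcal/mol too high, which counts as a hit.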